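Consider the step as drawn, `O=C(C(F)(F)F)[C:3]1=[CH:7][CH2:12][CH2:5][CH:1]=[CH:13]1.N#C/[CH:9]=[CH:10]/C#N>>O=C(C(F)(F)F)[c:3]1[cH:7][cH:12][cH:5][cH:1][cH:13]1.N#C[CH2:9][CH2:10]C#N`. The dihydroarene has a six-membered ring. The trifluoroacetyl group stands on C3, which is doubly bonded to C7. C7 is joined to C12, and C12 and C5 are the two neighbouring saturated ring carbons. C5 is joined to C1, C1 is doubly bonded to C13, and C13 closes the ring to C3. The alkene carries one cyano group on each of its carbons, C9 and C10. H12 moves from C12 to C9, and H5 moves from C5 to C10. Two bonds break, H12-C12 and C5-H5, and two form, H12-C9 and H5-C10. C9-C10 drops to a single bond, and the ring ends as a benzene ring that still bears the trifluoroacetyl group.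

The step drawn here, read from left to right, is a transfer of two hydrogens from a dihydroarene to an alkene, drawn as one step.

How high is the saddle point of this step? Which number is meant when one barrier is quoted, and how far does it move with the kind of energy, the level and the medium?

The level is ωB97M-V/def2-TZVP//B3LYP-D3(BJ)/def2-SVP in the gas phase and the energies are given in electronic energy, unless something else is named; a barrier is counted from the separated molecules. The calculation finds a 31.9 kcal/mol barrier in electronic energy above the separated molecules at ωB97M-V/def2-TZVP//B3LYP-D3(BJ)/def2-SVP in the gas phase.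

Now the kind of energy. With zero-point energy included, the step has a 28.7 kcal/mol barrier in electronic energy with zero-point energy above the separated molecules at ωB97M-V/def2-TZVP//B3LYP-D3(BJ)/def2-SVP in the gas phase. The enthalpy gives a 28.2 kcal/mol barrier in enthalpy above the separated molecules at ωB97M-V/def2-TZVP//B3LYP-D3(BJ)/def2-SVP in the gas phase. The free energy of activation is the difference in Gibbs energy between the saddle point and the separated molecules in a chosen standard state. The harmonic treatment gives a 40.6 kcal/mol barrier in free energy (harmonic, 1 atm) above the separated molecules at ωB97M-V/def2-TZVP//B3LYP-D3(BJ)/def2-SVP in the gas phase. With the low modes treated after Grimme, the figure is a 42.0 kcal/mol barrier in free energy (low modes after Grimme, 1 atm) above the separated molecules at ωB97M-V/def2-TZVP//B3LYP-D3(BJ)/def2-SVP in the gas phase. Moving to the other standard state, the harmonic treatment gives a 38.7 kcal/mol barrier in free energy (harmonic, 1 M) above the separated molecules at ωB97M-V/def2-TZVP//B3LYP-D3(BJ)/def2-SVP in the gas phase. The Grimme treatment there gives a 40.1 kcal/mol barrier in free energy (low modes after Grimme, 1 M) above the separated molecules at ωB97M-V/def2-TZVP//B3LYP-D3(BJ)/def2-SVP in the gas phase.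

The next comparison keeps the geometries and takes the energy again. With the saddle point and the minima on both sides kept as optimised at B3LYP-D3(BJ)/def2-SVP, the barrier in electronic energy above the separated molecules in the gas phase comes to 20.9 kcal/mol at B3LYP-D3(BJ)/def2-SVP, 29.3 kcal/mol at M06-2X/6-311+G(d,p), 29.0 kcal/mol at M06-2X/6-31G(d) and 31.9 kcal/mol at ωB97M-V/def2-TZVP. Taken one at a time, set against B3LYP-D3(BJ)/def2-SVP, M06-2X/6-311+G(d,p)//B3LYP-D3(BJ)/def2-SVP raises the barrier, counted from the separated molecules, by 8.3 kcal/mol, both in electronic energy in the gas phase. Likewise, set against B3LYP-D3(BJ)/def2-SVP, M06-2X/6-31G(d)//B3LYP-D3(BJ)/def2-SVP raises the barrier, counted from the separated molecules, by 8.0 kcal/mol, both in electronic energy in the gas phase.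

Solvent enters last, as a continuum, with two media and two models for each. Going from the gas phase to a conductor-like polarizable continuum model of acetonitrile at B3LYP-D3(BJ)/def2-SVP, in electronic energy, lowers the barrier, counted from the separated molecules, by 1.8 kcal/mol. Next, going from the gas phase to the SMD (solvation model based on density) continuum model of acetonitrile at B3LYP-D3(BJ)/def2-SVP, in electronic energy, lowers the barrier, counted from the separated molecules, by 1.9 kcal/mol. The calculation also has this: going from the gas phase to a conductor-like polarizable continuum model of toluene at B3LYP-D3(BJ)/def2-SVP, in electronic energy, moves the barrier, counted from the separated molecules, by 0.9 kcal/mol, which counts as about the same. Likewise, going from the gas phase to the SMD (solvation model based on density) continuum model of toluene at B3LYP-D3(BJ)/def2-SVP, in electronic energy, moves the barrier, counted from the separated molecules, by 0.2 kcal/mol, which counts as about the same.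

The path has a reaction energy in electronic energy between the minima at the two ends of the path at B3LYP-D3(BJ)/def2-SVP in the gas phase that comes to -37.1 kcal/mol. The step has a reaction energy in electronic energy between the minima at the two ends of the path at ωB97M-V/def2-TZVP//B3LYP-D3(BJ)/def2-SVP in the gas phase that comes to -38.7 kcal/mol.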